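In `COC(=O)[C:2](C#N)=[N+:8]=[N-:6]`, the carbon C2 carries an ester group and a cyano group and is joined to N8, which in turn is joined to the terminal nitrogen N6. The partner `COC[C:5]#[CH:4]` is a terminal alkyne: C4 bears only a hydrogen, while C5 bears a methoxymethyl arm. The product `COC[C:5]1=[CH:4][C@:2](C#N)(C(=O)OC)[N:8]=[N:6]1` is a five-membered ring as drawn. To reach it, C2-C4 forms and N6-C5 forms, and C4-C5 drops to a double bond. C2 ends with four single bonds, still holding its ester and cyano groups.

From the structures alone, the forecaster reasoned that the two groups on C2 make the three-atom unit electron-poor. It reasoned that the alkyne, with its weakly donating arm, would supply the filled orbital. The forecaster expected this pairing to keep the barrier down, but it thought that some conjugation at C2 would be given up as that carbon pyramidalizes. For the reaction energy, the forecaster argued that two sigma bonds would be bought with two weaker pi bonds and that the energy stored in the diazo unit would be released. It also expected the saturated C2 and the weakened stabilization of its two groups to limit the release of energy.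

A convention is needed at this point: energies are given in electronic energy at ωB97M-V/def2-TZVP//B3LYP-D3(BJ)/def2-SVP in the gas phase, unless something else is named, and a barrier is counted from the separated molecules. For the height of the saddle point, whose reacting atoms form a ring of five, the calculation finds a barrier in electronic energy above the separated molecules at ωB97M-V/def2-TZVP//B3LYP-D3(BJ)/def2-SVP in the gas phase that comes to 20.1 kcal/mol. Set against that value, the blind forecast of 17.0 kcal/mol for the barrier in electronic energy above the separated molecules at ωB97M-V/def2-TZVP//B3LYP-D3(BJ)/def2-SVP in the gas phase lies 3.1 kcal/mol under the calculated value. The product side comes next. The blind forecast of -42.0 kcal/mol for the reaction energy in electronic energy between the separate, relaxed molecules of the two sides at ωB97M-V/def2-TZVP//B3LYP-D3(BJ)/def2-SVP in the gas phase lies 1.5 kcal/mol over the calculated value and counts as a hit.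

The same saddle point can be quoted with other numbers. With the saddle point and the minima on both sides kept as optimised at B3LYP-D3(BJ)/def2-SVP, the barrier in electronic energy above the separated molecules in the gas phase comes to 15.0 kcal/mol at B3LYP-D3(BJ)/def2-SVP, 20.1 kcal/mol at B3LYP/6-31G(d), 13.1 kcal/mol at B3LYP-D3(BJ)/6-31G(d), 18.0 kcal/mol at B3LYP-D3(BJ)/def2-TZVP and 20.1 kcal/mol at ωB97M-V/def2-TZVP. Each of these can be referred to the level of the geometry itself. With the dispersion term left out, going from B3LYP-D3(BJ)/def2-SVP to B3LYP/6-31G(d)//B3LYP-D3(BJ)/def2-SVP, in electronic energy in the gas phase, raises the barrier, counted from the separated molecules, by 5.1 kcal/mol. With that term kept, going from B3LYP-D3(BJ)/def2-SVP to B3LYP-D3(BJ)/6-31G(d)//B3LYP-D3(BJ)/def2-SVP, in electronic energy in the gas phase, lowers the barrier, counted from the separated molecules, by 1.9 kcal/mol. For the triple-zeta basis, going from B3LYP-D3(BJ)/def2-SVP to B3LYP-D3(BJ)/def2-TZVP//B3LYP-D3(BJ)/def2-SVP, in electronic energy in the gas phase, raises the barrier, counted from the separated molecules, by 3.0 kcal/mol.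

The medium is the remaining variable. For acetonitrile, going from the gas phase to a conductor-like polarizable continuum model of acetonitrile at B3LYP-D3(BJ)/def2-SVP, in electronic energy, raises the barrier, counted from the separated molecules, by 2.5 kcal/mol, and going from the gas phase to the SMD (solvation model based on density) continuum model of acetonitrile at B3LYP-D3(BJ)/def2-SVP, in electronic energy, raises the barrier, counted from the separated molecules, by 1.4 kcal/mol. For toluene, going from the gas phase to a conductor-like polarizable continuum model of toluene at B3LYP-D3(BJ)/def2-SVP, in electronic energy, raises the barrier, counted from the separated molecules, by 1.4 kcal/mol, whereas going from the gas phase to the SMD (solvation model based on density) continuum model of toluene at B3LYP-D3(BJ)/def2-SVP, in electronic energy, moves the barrier, counted from the separated molecules, by 0.6 kcal/mol, which counts as about the same.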